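The question is which bonds change in the step `C[C:7](C)=[N+:6](c1ccccc1)[BH3-:1]>>C[CH:7](C)[N:6](c1ccccc1)[BH2:1]`, where its transition state lies between reactant and product, and how high its barrier is.

C7 carries two methyl groups and is drawn with a double bond to N6. N6 bears a formal positive charge, a phenyl ring and B1. B1 bears a formal negative charge and three hydrogens, and H1 is the one that moves. On the product side C7 holds the former H1 and both methyl groups, while N6 and B1 have lost their formal charges. H1-C7 forms and B1-H1 breaks, and C7-N6 drops to a single bond. As drawn, from left to right, this step is a hydride shift from boron to carbon in the Lewis adduct of a borane and an imine. The step starts from the Lewis adduct of the borane and the imine, and the B-N bond stays; this calculation treats that adduct alone, in the gas phase.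

From these structures the forecaster reasoned that H1 would migrate as a hydride-like hydrogen from the negatively charged boron to the positive C7. The forecaster thought that the route across N6 would be cramped and bent, with that penalty as the main source of the barrier. It argued that the driving force would be strong because a neutral product would form with a new bond to carbon. The forecaster judged the barrier by weighing that penalty against that driving force. The forecaster expected a stretched but still substantial B1-H1 bond at the transition state and a still long H1-C7 bond. It also expected B1-H1 to have come further in bond order than H1-C7.

What does the calculation find for the two bonds? The optimised structure has 1.96 Å for H1-C7 and 1.26 Å for B1-H1 at the transition state. The ends of the path give the reference values, a B1-H1 distance of 1.23 Å at the reactant end of the path and an H1-C7 distance of 1.10 Å at the product end of the path. On the forming bond, the blind forecast of 1.50 Å for H1-C7 at the transition state is 0.46 Å shorter than the calculated value. The forecast of 1.38 Å for B1-H1 is 0.12 Å longer than the calculated value.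

By bond order is meant the Wiberg bond order in the IAO basis, by charge the IAO charge, at B3LYP-D3(BJ)/def2-SVP. How far have the two bonds come? H1-C7 stands at 8% of its change in bond order at the transition state, and B1-H1 stands at 16% of its change in bond order. On average the two forming and breaking bonds stand at 12% of their change in bond order. As for the relative progress of the two bonds, the blind forecast that B1-H1 would be further along than H1-C7 at the transition state has the numbers leaning in its favour: they put B1-H1 ahead, though not by enough on every measure for a firm call. Around N6 the structure has a C7-N6 bond order of 1.37 at the transition state and a B1-N6 bond order of 0.70.

Where does this place the structure on the path? The transition state is early, and the path runs in two stages through a single transition state, with no minimum between them.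

What remains is the height of the climb and the place where the step ends. For the energies, barriers are counted from the reactant at its lowest located minimum; unless something else is named they are given in enthalpy, in the gas phase, at ωB97M-V/def2-TZVP//B3LYP-D3(BJ)/def2-SVP. The calculation arrives at a barrier in enthalpy above the reactant at its lowest located minimum at ωB97M-V/def2-TZVP//B3LYP-D3(BJ)/def2-SVP in the gas phase that comes to 24.5 kcal/mol. The blind forecast of 18.0 kcal/mol for the barrier in enthalpy above the reactant at its lowest located minimum at ωB97M-V/def2-TZVP//B3LYP-D3(BJ)/def2-SVP in the gas phase lies 6.5 kcal/mol under the calculated value. The step closes with a reaction energy of -21.8 kcal/mol in enthalpy between the separate, relaxed molecules of the two sides at ωB97M-V/def2-TZVP//B3LYP-D3(BJ)/def2-SVP in the gas phase.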